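What the two paths share: the same pair of molecules, `[CH:1]#[N+:5][NH-:3]` and `CC(C)(C)OC(=O)[CH:2]=[CH2:6]`, and the same kind of product, a five-membered ring built from C1, N5, N3, C2 and C6. Reading the three-atom partner, C1 carries one hydrogen and is triple-bonded to N5, N5 has the positive formal charge, and N3 has a hydrogen and the negative formal charge. Its reacting ends are C1 and N3. Reading the alkene, C2 holds the tert-butyl ester group and C6 is the methylene end. Whichever way the molecules join, two bonds form, C2-C6 drops to a single bond, and C1-N5 drops to a double bond. The hydrogen on N3 stays where it is in both products.

The fork is in the pairing. Two ends meet two ends, so there are exactly two ways to close the ring. On the substituted carbon at carbon path, C1-C2 and N3-C6 are the new bonds: `[CH:1]#[N+:5][NH-:3].CC(C)(C)OC(=O)[CH:2]=[CH2:6]>>CC(C)(C)OC(=O)[C@H:2]1[CH:1]=[N:5][NH:3][CH2:6]1`. The ester-bearing carbon ends up bonded to C1, in `CC(C)(C)OC(=O)[C@H:2]1[CH:1]=[N:5][NH:3][CH2:6]1`. On the substituted carbon at nitrogen path, C1-C6 and N3-C2 are the new bonds: `[CH:1]#[N+:5][NH-:3].CC(C)(C)OC(=O)[CH:2]=[CH2:6]>>CC(C)(C)OC(=O)[C@@H:2]1[NH:3][N:5]=[CH:1][CH2:6]1`. Here the ester-bearing carbon ends up bonded to N3, in `CC(C)(C)OC(=O)[C@H]1CC=NN1`.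

Questions to carry through: how far apart are the joining atoms at each transition state, how far has each new bond come, how high is each barrier, and can the two barriers be told apart?

In both transition states the reacting atoms form a ring of five atoms, and the ester carbonyl group is s-cis to the reacting C2-C6 double bond. A note on terms for the geometries: by bond order is meant the Wiberg bond order in the IAO basis, at B3LYP-D3(BJ)/def2-SVP.

Start with the substituted carbon at carbon path. Its optimised structure has C1-C2 at 2.39 Å and N3-C6 at 2.28 Å at the transition state of the substituted carbon at carbon path. How far have these two bonds come? C1-C2 has covered 22% of the way to its product bond order, and N3-C6 has covered 28% of the way to its product bond order.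

Same two questions for the other pairing. The optimised structure of the substituted carbon at nitrogen path has C1-C6 at 2.25 Å and N3-C2 at 2.54 Å at the transition state of the substituted carbon at nitrogen path. As for the progress of the bonds, C1-C6 has covered 29% of the way to its product bond order, and N3-C2 has covered 17% of the way to its product bond order.

Next, the heights of these two saddle points. The convention for all energies from here on: the level is ωB97M-V/def2-TZVP//B3LYP-D3(BJ)/def2-SVP in the gas phase and the energies are given in electronic energy, unless something else is named; a barrier is counted from the separated molecules. Each path now gets its barrier, and the calculation sets them side by side: the barrier in electronic energy above the separated molecules at ωB97M-V/def2-TZVP//B3LYP-D3(BJ)/def2-SVP in the gas phase on the substituted carbon at carbon path, 3.4 kcal/mol, and that on the substituted carbon at nitrogen path, 2.8 kcal/mol, are about the same. Expressed as a gap, the barrier in electronic energy above the separated molecules at ωB97M-V/def2-TZVP//B3LYP-D3(BJ)/def2-SVP in the gas phase of the substituted carbon at nitrogen path and that of the substituted carbon at carbon path lie 0.6 kcal/mol apart, which counts as about the same. For the fork as a whole, the substituted carbon at nitrogen path and the substituted carbon at carbon path lie too close to name a winner.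

Where do the saddle points stand along their paths? The transition state is early in both paths.

Now the far side of each path, the two ring products drawn above, with C2 bonded to C1 in one and to N3 in the other. How do their energies compare? The reaction energy in electronic energy between the separate, relaxed molecules of the two sides at ωB97M-V/def2-TZVP//B3LYP-D3(BJ)/def2-SVP in the gas phase on the substituted carbon at carbon path, -66.7 kcal/mol, is higher than that on the substituted carbon at nitrogen path, -68.4 kcal/mol.

One more reading to note for later use, at the level on which the geometries were optimised. There, the barrier in electronic energy above the separated molecules at B3LYP-D3(BJ)/def2-SVP in the gas phase on the substituted carbon at nitrogen path, -0.8 kcal/mol, is lower than that on the substituted carbon at carbon path, 0.4 kcal/mol.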